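`C=C/[CH:5]=[N+:6](/C)[CH2-:4].C[C:8]#[C:2]c1ccco1>>C=C[C@H:5]1[N:6](C)[CH2:4][C:8](C)=[C:2]1c1ccco1`

`C=C/[CH:5]=[N+:6](/C)[CH2-:4].C[C:8]#[C:2]CC#N>>C=C[C@H:5]1[N:6](C)[CH2:4][C:8](C)=[C:2]1CC#N`

Taken from left to right as drawn, each of the two reactions is a 1,3-dipolar cycloaddition of an azomethine ylide to an alkyne.

One group separates the two reactions: where the 2-furyl member has a 2-furyl group on C2, the cyanomethyl member has a cyanomethyl group. Two molecules stand on the left-hand side of each. One, shared by both members, is the azomethine ylide, a chain of C5, N6 and C4: C5 carries a vinyl group and is double-bonded to N6, N6 carries a methyl group and a positive charge, and C4 is a methylene end with a negative charge. The other is the alkyne, with C8 and C2 joined by a triple bond and a methyl group on C8. One molecule stands on the right-hand side of each, with a ring of five atoms: C5, N6, C4, C8 and C2. Two new bonds are there: C5-C2 forms, and so does C4-C8. C5-N6 drops to a single bond, and both formal charges are gone. C2-C8, triple on the left, is double on the right. The changed group sits directly on C2 on both sides: on an alkyne carbon on the left, and on the right on a ring carbon bonded to C5 and double-bonded to C8. In the cyanomethyl member a methylene carbon stands between C2 and the cyano group.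

At neither level is a structure relaxed again: reactants and products stand as optimised at B3LYP-D3(BJ)/def2-SVP; neither the kind of energy nor the medium changes: each number is an electronic reaction energy in the gas phase; both reaction energies are defined alike: the difference between the separate, relaxed molecules of the two sides, with the left-hand side subtracted; lower means further towards the negative; at 1.0 kcal/mol or less apart, two reaction energies are too close to call.

At M06-2X/def2-TZVP, -76.1 kcal/mol is computed as the reaction energy of the 2-furyl member, -77.7 kcal/mol as that of the cyanomethyl member; the difference comes to 1.6 kcal/mol, and the lower value belongs to the cyanomethyl member.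

At ωB97M-V/def2-TZVP the reaction energy of the 2-furyl member is -82.7 kcal/mol and that of the cyanomethyl member -84.5 kcal/mol; the cyanomethyl member's reaction energy is the lower of the two, by 1.8 kcal/mol.

The difference, the cyanomethyl member's reaction energy less the 2-furyl member's, is itself a reaction energy: that of a formal exchange, the cyanomethyl member's reaction run forwards and the 2-furyl member's run backwards.

On going from M06-2X/def2-TZVP to ωB97M-V/def2-TZVP the reaction energy of the 2-furyl member shifts by -6.6 kcal/mol, the one of the cyanomethyl member by -6.8 kcal/mol; the difference was -1.6 kcal/mol and becomes -1.8 kcal/mol: a change of 0.2 kcal/mol.

For this class the count runs over 876 pairs, which draw on 582 reactions: by size, reaction energies shift by 5.6 kcal/mol in the median and differences change by 0.4 kcal/mol; eight in ten differences change by no more than 0.9 kcal/mol; 762 pairs can be ranked at M06-2X/def2-TZVP, and at ωB97M-V/def2-TZVP the ranking is unchanged in 750, reversed in none and lost, as too close, in 12; this pair was itself counted for the class.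

Looking ahead to the next pair of this class, take the difference as it stands at M06-2X/def2-TZVP and use that value at ωB97M-V/def2-TZVP: eight pairs out of ten stay within 0.9 kcal/mol; in 750 of the 762 ranked pairs the lower member stays the same; for a single reaction energy the median shift is 5.6 kcal/mol: at least twice a difference's 0.4 kcal/mol; the accuracy of either level is not what these counts test.

This pair's own difference changes by 0.2 kcal/mol between the two settings, within the rule's 0.9 kcal/mol; at M06-2X/def2-TZVP as at ωB97M-V/def2-TZVP, the lower reaction energy belongs to the cyanomethyl member.

How often such an estimate holds was counted on some computed cases of the class; for further cases it may hold less often.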